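Study notes, azide plus internal alkyne. The step as drawn: `C[N:9]=[N+:4]=[N-:1].C[C:7]#[C:2]c1cccc(Cl)c1>>C[n:9]1[n:4][n:1][c:2](-c2cccc(Cl)c2)[c:7]1C`. Start with the left side. The azide is a chain of three nitrogens, N9, N4 and N1. N9 carries a methyl group, N4 in the middle has the formal plus charge, and N1 at the open end has the formal minus charge. In the alkyne, C7 and C2 are the two triple-bonded carbons. C7 carries a methyl group, and C2 carries a phenyl ring with a chlorine meta to the alkyne. So both alkyne carbons are substituted and neither bears a hydrogen.

Now the right side. Each methyl group stays on its atom, and the aryl ring stays on C2. N9-C7 is a new bond and N1-C2 is a new bond. Two bonds form, joining the methyl-bearing nitrogen to the methyl-bearing carbon and the open-end nitrogen to the aryl-bearing carbon. The product holds a five-membered ring of three nitrogens and two carbons, with its two methyl groups on neighbouring ring atoms.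

The step drawn here, read from left to right, is a 1,3-dipolar cycloaddition of an azide to an alkyne.

The drawing leaves the path open, so the next job is to walk it from the reactant end. Two conventions need fixing for that. Unless the sentence names something else, read every energy as electronic energy at B3LYP-D3(BJ)/def2-SVP in the gas phase and every barrier as measured from the complex of the two partners. Bond orders are Wiberg bond orders in the IAO basis.

Where does the transition state lie? The transition state lies at 29% of the stretch of the path in which the bonds change. Look at N9-C7 and N1-C2 there: at 29% of the stretch of the path in which the bonds change, the electronic energy at B3LYP-D3(BJ)/def2-SVP in the gas phase is 22.8 kcal/mol above the complex of the two partners, with N9-C7 at 2.21 Å (bond order 0.26), N1-C2 at 2.21 Å (0.28). In the calculation, the climb to this saddle point is a 22.8 kcal/mol barrier at B3LYP-D3(BJ)/def2-SVP in the gas phase, in electronic energy, above the complex of the two partners. Right beside it stands a 26.5 kcal/mol barrier at ωB97M-V/def2-TZVP//B3LYP-D3(BJ)/def2-SVP in the gas phase, in electronic energy, above the complex of the two partners.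

Is one of the two forming bonds further along at this saddle point? At the transition state, N1-C2 and N9-C7 are about equally far along. And how far have they come in bond order? At the transition state the two forming bonds stand, on average, at 21% of their change in bond order; under 40% counts as early and over 60% as late, so it is early; the per cent of the stretch measures something else, the place on the way.

Do N9-C7 and N1-C2 change together or one after the other? Along the path N1-C2 and N9-C7 change together. N9-C7 is half changed at 57% of the stretch of the path in which the bonds change; N1-C2 is half changed at 55% of that stretch. Along the path the bonds change in one stage.

Look again at N9-C7 and N1-C2: at 98% of the stretch of the path in which the bonds change, the electronic energy at B3LYP-D3(BJ)/def2-SVP in the gas phase is 46.1 kcal/mol below the complex of the two partners, with N9-C7 at 1.46 Å (bond order 1.17), N1-C2 at 1.43 Å (1.22). The path goes on beyond the point at 98% of that stretch: the energy there is still 21.1 kcal/mol above the minimum at the product end of the path. For the step as drawn, the calculation gives a -67.2 kcal/mol reaction energy at B3LYP-D3(BJ)/def2-SVP in the gas phase, in electronic energy, between the minima at the two ends of the path.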